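Which bonds have to be made and broken in this step, and how far does its barrier depend on the kind of calculation?

Here is the step as drawn: `C[C:2](=[CH:3]/O)/[CH:8]=[CH:6]/C>>C[C:2]1=[CH:8][C@@H:6](C)[C@H:3]1O`.

Sorted by what happens to the bonds, this step stands with steps that start from one molecule, from a public data set, recomputed alike, in which likewise a carbon-carbon bond forms, a carbon-carbon single bond becomes a double bond and two carbon-carbon double bonds become single bonds. Of a structure only the changing bonds, and which of them have an atom in common, decide on membership; 10 non-hydrogen atoms is the largest member's size.

The one bond to be made is C3-C6, and it joins the two ends of a run of four carbons. No bond breaks outright, and three bonds change their order. The molecule on the left is an open-chain dienol. Its four reacting carbons run in the sequence C3, C2, C8, C6, with double bonds at C2-C3 and C8-C6 and a single bond at C2-C8 between them. C3 carries the hydroxyl group and one hydrogen, C2 carries a methyl group, C8 carries one hydrogen, and C6 carries a methyl group and one hydrogen. In the step, C2-C3 drops to a single bond, C8-C6 drops to a single bond, and C2-C8 rises to a double bond. The product has a new ring of four carbons, in which C3 and C6 are drawn as stereocentres: C3 bears the hydroxyl group and C6 the methyl group, each with one hydrogen. The double bond of the ring joins C2, with its methyl group, to C8.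

On geometries from B3LYP-D3(BJ)/def2-SVP throughout: electronic energies in the gas phase, with barriers from the minimum at the reactant end of the path. This step's barrier reads 50.9 kcal/mol at B3LYP/def2-SVP and 50.2 kcal/mol at B3LYP-D3(BJ)/def2-SVP, a move by -0.7 kcal/mol. In its class, 388 steps computed alike, the same change comes to -0.5 kcal/mol in the median and to between -1.2 kcal/mol and +0.1 kcal/mol in eight of ten: this step lies inside that span. A small median move, -0.5 kcal/mol: the allowance is what to mind; the barrier at B3LYP-D3(BJ)/def2-SVP of a next step computed alike is estimated by its barrier at B3LYP/def2-SVP with the class's median added, give or take 0.7 kcal/mol: in the class itself that held for eight of ten or more of the steps. Taken as it is, this step's barrier at B3LYP/def2-SVP misses the one at B3LYP-D3(BJ)/def2-SVP by 0.7 kcal/mol; adding the median gives 50.4 kcal/mol and leaves 0.2 kcal/mol: within the allowance. This step is one of the 388 steps counted.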